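Which bonds have to be made and broken in `C1COC(/[CH:4]=[CH:5]/[CH2:2][SiH3:6])O1>>C1COC([C@@H:4]([SiH3:6])[CH:5]=[CH2:2])O1`, and what sits at the reacting atoms on each side? As drawn, from left to right, this step is a 1,3-silyl shift of an allylsilane. The bond to be made is Si6-C4, and the bond to be broken is Si6-C2. The reactant has a five-membered ring holding two oxygens and three carbons, and the ring carbon between the two oxygens carries C4. C4 and C5 are joined by a double bond, drawn trans, and each bears one hydrogen. C5 is bonded to C2, a methylene carbon that holds the silyl group through Si6. The product is an isomer of the reactant, and the silyl group passes from C2 to C4. C4 now bears the ring carbon, C5, Si6 and one hydrogen, and it is drawn as a stereocentre with a defined configuration. C2-C5 rises to a double bond, and C5-C4 drops to a single bond. C2 ends as the terminal methylene of a vinyl group on C4. Each reaction energy is taken between the reactant and the product, each at its lowest located minimum; all energies are electronic energies in the gas phase; only the level of the energy changes: the geometries are those of B3LYP-D3(BJ)/def2-SVP. This step's reaction energy is 1.6 kcal/mol at B3LYP/def2-SVP and -0.1 kcal/mol at B3LYP-D3(BJ)/def2-SVP: a shift of -1.7 kcal/mol; the reaction energy's sign turns between the two levels. In this class, with 227 steps counted, the median shift is -2.0 kcal/mol, with eight of ten between -2.8 kcal/mol and -0.7 kcal/mol; this step is among those counted and lies inside that span. On a further step of the class, the reaction energy at B3LYP-D3(BJ)/def2-SVP is estimated as the one at B3LYP/def2-SVP less 2.0 kcal/mol, allowing 1.3 kcal/mol, that span's farthest reach from its median; it is the shift's spread that the margin measures: how near either level comes to the true value is another matter. On this step: 1.6 kcal/mol less 2.0 kcal/mol gives -0.4 kcal/mol, against -0.1 kcal/mol at B3LYP-D3(BJ)/def2-SVP; the difference, 0.3 kcal/mol, is inside the margin.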